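Question: how high is the barrier for ring closure of `[H]/N=C(C)/C(O)=C\N` to `CC1=C(O)C(N)N1`, and how does that number move when the level of theory is changed?

Start from the structures as drawn, with labels `[H]/[N:9]=[C:1](C)/[C:2](O)=[CH:6]\N>>C[C:1]1=[C:2](O)[CH:6](N)[NH:9]1`. The reactant is an open chain. N9 is an imine nitrogen that carries one hydrogen and is doubly bonded to C1. C1 also bears a methyl group and is singly bonded to C2. C2 carries a hydroxyl group and is doubly bonded to C6. C6 holds one hydrogen and an amino group. The product is a ring of four atoms, N9, C1, C2 and C6, with each substituent still on its own atom.

Reading the two drawings side by side gives the bond changes. C6-N9 forms, and this is the one new bond of the step. C2-C6 drops to a single bond. C2-C1 rises to a double bond. C1-N9 drops to a single bond. No bond breaks outright. At the saddle point the reacting atoms form a ring of four atoms.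

What does this closure cost, and where does the product lie against the open chain? For the numbers that answer this, the level is B3LYP-D3(BJ)/def2-SVP in the gas phase and the energies are given in electronic energy, unless something else is named; a barrier is counted from the minimum at the reactant end of the path. For the climb, the optimised structures yield a 54.4 kcal/mol barrier in electronic energy above the minimum at the reactant end of the path at B3LYP-D3(BJ)/def2-SVP in the gas phase. The product end of the path comes with a reaction energy of 28.6 kcal/mol in electronic energy between the minima at the two ends of the path at B3LYP-D3(BJ)/def2-SVP in the gas phase.

How do the single points on these optimised structures compare? Take the level with the same basis set and the dispersion term left out. Its result for the closure is a 54.2 kcal/mol barrier in electronic energy above the minimum at the reactant end of the path at B3LYP/def2-SVP//B3LYP-D3(BJ)/def2-SVP in the gas phase. As for the shift, set against B3LYP-D3(BJ)/def2-SVP, B3LYP/def2-SVP//B3LYP-D3(BJ)/def2-SVP moves the barrier, counted from the minimum at the reactant end of the path, by 0.2 kcal/mol, which counts as about the same, both in electronic energy in the gas phase. Between the two minima this level has a reaction energy of 27.7 kcal/mol in electronic energy between the minima at the two ends of the path at B3LYP/def2-SVP//B3LYP-D3(BJ)/def2-SVP in the gas phase.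

The remaining level differs in both name parts. Here the closure comes with a 55.8 kcal/mol barrier in electronic energy above the minimum at the reactant end of the path at M06-2X/def2-TZVP//B3LYP-D3(BJ)/def2-SVP in the gas phase. The two ends are separated by a reaction energy of 24.2 kcal/mol in electronic energy between the minima at the two ends of the path at M06-2X/def2-TZVP//B3LYP-D3(BJ)/def2-SVP in the gas phase. For the barrier, set against B3LYP-D3(BJ)/def2-SVP, M06-2X/def2-TZVP//B3LYP-D3(BJ)/def2-SVP raises the barrier, counted from the minimum at the reactant end of the path, by 1.4 kcal/mol, both in electronic energy in the gas phase.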